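In `C[CH2:9][C:3]Cl>>C/[CH:9]=[CH:3]\Cl` one bond has to be made, H9-C3, and one has to be broken, H9-C9. Check the labels before trusting anything else. On the left, C3 has two bonds, one to the chlorine and one to C9, while C9 carries the methyl group, H9 and a second hydrogen. On the right, the former H9 stands on C3, the chlorine has stayed on C3, and C9 keeps the methyl group and its other hydrogen. C9-C3 rises to a double bond. Count the atoms on each side: nothing enters and nothing leaves, and H9 is the one atom that changes its partner. No bond to the chlorine and no bond to the methyl carbon is made or broken.

The step drawn here, read from left to right, is a 1,2-shift of hydrogen in a singlet carbene.

A drawing, though, holds no distance and no energy, and a sceptic takes neither on faith. Both have to come from the calculation. Its terms first: barriers are counted from the minimum at the reactant end of the path; unless something else is named they are given in electronic energy, in the gas phase, at B3LYP-D3(BJ)/def2-SVP. Likewise, by bond order is meant the Wiberg bond order in the IAO basis, by charge the IAO charge.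

C3 is the atom that has to take up H9. Start with H9: how far does it stand from C3, and how far from C9? The calculation finds that at 6% of the stretch of the path in which the bonds change the electronic energy at B3LYP-D3(BJ)/def2-SVP in the gas phase is 1.6 kcal/mol above the minimum at the reactant end of the path, with H9-C3 at 1.83 Å (bond order 0.10), H9-C9 at 1.13 Å (0.82). Along the path the bonds change in one stage. H9 remains the atom to watch.

Where does the transition state lie? In the calculation, the transition state comes at 50% of the stretch of the path in which the bonds change. Judged by how far the bond changes have come, the transition state is central. The two bonds to H9 are the ones to inspect there. What do H9-C3 and H9-C9 look like at that saddle point? At 50% of the stretch of the path in which the bonds change the electronic energy at B3LYP-D3(BJ)/def2-SVP in the gas phase is 8.4 kcal/mol above the minimum at the reactant end of the path, with H9-C3 at 1.35 Å (bond order 0.42), H9-C9 at 1.29 Å (0.49).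

How high is that saddle point? The computed climb is a barrier of 8.4 kcal/mol in electronic energy above the minimum at the reactant end of the path at B3LYP-D3(BJ)/def2-SVP in the gas phase. Beside it stands a barrier of 7.9 kcal/mol in electronic energy above the minimum at the reactant end of the path at ωB97M-V/def2-TZVP//B3LYP-D3(BJ)/def2-SVP in the gas phase.

Now back to C9, the atom that has to let H9 go. What remains of H9-C9 beyond the saddle point, and what has H9-C3 become? At 76% of the stretch of the path in which the bonds change the electronic energy at B3LYP-D3(BJ)/def2-SVP in the gas phase is 1.6 kcal/mol below the minimum at the reactant end of the path, with H9-C3 at 1.19 Å (bond order 0.75), H9-C9 at 1.53 Å (0.18). At 76% of that stretch the path is not yet at its end: the energy there lies 60.4 kcal/mol above the minimum at the product end of the path. The step as drawn has a reaction energy in electronic energy between the minima at the two ends of the path at B3LYP-D3(BJ)/def2-SVP in the gas phase that comes to -62.0 kcal/mol.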